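Student: What changes in this step, atom by atom, and what does it come to?

Tutor: Start with the groups at the reacting atoms, as drawn in `C[N-:6][N+:4]#[C:9]C(F)(F)F.CO[CH:7]=[CH2:3]>>CO[C@@H:7]1[N:6](C)[N:4]=[C:9](C(F)(F)F)[CH2:3]1`. As drawn, from left to right, this step is a 1,3-dipolar cycloaddition of a nitrile imine to an alkene.

The left partner, `C[N-:6][N+:4]#[C:9]C(F)(F)F`, links three reacting atoms in a row: N6, N4 and C9. N6 bears a methyl group and the formal negative charge, N4 bears the formal positive charge, and C9, triple-bonded to N4, bears the trifluoromethyl group. The right partner, `CO[CH:7]=[CH2:3]`, is methyl vinyl ether: its double bond joins C7, which carries the methoxy group, to C3, a methylene end.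

The product side holds one molecule, `CO[C@@H:7]1[N:6](C)[N:4]=[C:9](C(F)(F)F)[CH2:3]1`, a ring of five atoms with no formal charge on any atom. Two new bonds close that ring: C9-C3 joins the carbon bearing the trifluoromethyl group to the methylene end, and N6-C7 joins the methylated nitrogen to the carbon bearing the methoxy group. No pair of atoms comes apart. C3-C7 drops to a single bond, and C9-N4, drawn triple on the left, is drawn double in the product. In the product C7 is a stereocentre, drawn with one configuration.

A reaction energy here is the product side's energy less the reactant side's, taken between the separate, relaxed molecules of the two sides; energies, geometries and harmonic frequencies alike come from B3LYP-D3(BJ)/def2-SVP, gas phase; the class is one in which two molecules become one; each species counts as an ideal gas at 1 atm, 298.15 K. The electronic reaction energy of this step, -70.7 kcal/mol, becomes -51.0 kcal/mol in free energy: the correction amounts to +19.7 kcal/mol. By itself the entropy term is +16.4 kcal/mol: of two molecules' translation and rotation only one molecule's is left in the product; zero-point energy and thermal enthalpy make up the other +3.3 kcal/mol of the correction. Leaving the class aside and counting all 22,021 computed steps in which two molecules become one, none larger than 28 non-hydrogen atoms, the median correction is +18.1 kcal/mol, four in five from +16.1 kcal/mol to +19.7 kcal/mol; where no class is known, add 18.1 kcal/mol to the electronic reaction energy and keep a margin of 2.0 kcal/mol. That margin comes from the classes counted, most of them cycloadditions, and does not hold for every class: many steps that join two molecules add only about 15 kcal/mol. Within the class, over 324 counted steps, the correction has its median at +19.0 kcal/mol; +18.1 kcal/mol to +20.4 kcal/mol holds four of five; this step's own correction lies inside that range. With the class known, add 19.0 kcal/mol to a further step's electronic reaction energy to get the one in free energy, with a margin of 1.4 kcal/mol, as far as that range reaches from the median; both margins are on the correction between the two kinds of energy, neither on the level's own error. On this step, by the count of molecules alone, -70.7 kcal/mol plus 18.1 kcal/mol gives -52.6 kcal/mol, 1.6 kcal/mol from the computed -51.0 kcal/mol: inside the count's margin of 2.0 kcal/mol. With the class's median instead, -70.7 kcal/mol plus 19.0 kcal/mol makes -51.7 kcal/mol, 0.7 kcal/mol away from the computed -51.0 kcal/mol, inside the class's margin of 1.4 kcal/mol; on this step the class's rule is the closer of the two.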